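Put yourself where the forecaster stood. It had the two structures, the bonds that change, the level and the medium in front of it. What could it not see? Any number from the calculation: no energy, no length, no bond order. You start from the same place, so look at the reaction as drawn: `COc1cccc(/[N:5]=[CH:2]/[CH:6]=[C:1](/C)[CH3:8])c1>>COc1cccc([NH:5]/[CH:2]=[CH:6]\[C:1](C)=[CH2:8])c1`.

As drawn, from left to right, this step is a [1,5] sigmatropic shift of hydrogen from a methyl group, cis to the imine carbon and facing the lone pair of nitrogen, to the nitrogen of a 1-azadiene, giving a dienamine.

What can you read off the drawing? Trace the chain from the methyl carbon C8 through C1, C6 and C2 to N5. C1 carries a second methyl group, and N5 carries the aryl ring with its methoxy group. On the left H8 sits on C8, and on the right it sits on N5, so H8-C8 breaks and H8-N5 forms. The chain changes with it. C8-C1 rises to a double bond, C1-C6 drops to a single bond, C6-C2 rises to a double bond, and C2-N5 drops to a single bond.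

So how would you reason from the drawing alone? The forecaster reasoned that the step would pay for bending the chain into a cyclic arrangement, and it reasoned that a strong carbon-hydrogen bond of the methyl group would have to stretch. It thought that the nitrogen lone pair and the aryl ring should make N5 a better acceptor of hydrogen than a carbon end would be. The forecaster concluded that the barrier should lie somewhat below that of the all-carbon parent. The forecaster judged that the two ends of the path should lie close in energy. The forecaster inferred a nearly symmetric saddle point in the central region of the path, and it expected H8 to sit almost midway between C8 and N5 with both bonds to it stretched.

Now to the calculation, and to the height of the climb. Energies are given in electronic energy with zero-point energy at ωB97M-V/def2-TZVP//B3LYP-D3(BJ)/def2-SVP in the gas phase, unless something else is named, and a barrier is counted from the minimum at the reactant end of the path. For this step the calculation gives a 25.9 kcal/mol barrier in electronic energy with zero-point energy above the minimum at the reactant end of the path at ωB97M-V/def2-TZVP//B3LYP-D3(BJ)/def2-SVP in the gas phase. The blind forecast of 33.0 kcal/mol for the barrier in electronic energy with zero-point energy above the minimum at the reactant end of the path at ωB97M-V/def2-TZVP//B3LYP-D3(BJ)/def2-SVP in the gas phase came out 7.1 kcal/mol too high.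

Where does the hydrogen stand at the top? Take the bond being broken. The path opens with an H8-C8 distance of 1.10 Å at the reactant end of the path and passes through an H8-C8 distance of 1.40 Å at the transition state. The forecast of 1.40 Å for H8-C8 came out exactly right, which counts as a hit.

And the bond being made? Read backwards from the nitrogen end, the path has an H8-N5 distance of 1.01 Å at the product end of the path and then an H8-N5 distance of 1.32 Å at the transition state. The forecast of 1.38 Å for H8-N5 came out 0.06 Å too long, which counts as a hit.

Lengths are one measure, and you also want the electrons. For that, by bond order is meant the Wiberg bond order in the IAO basis, by charge the IAO charge, at B3LYP-D3(BJ)/def2-SVP. The two bonds to the hydrogen show an H8-C8 bond order of 0.45 at the transition state and an H8-N5 bond order of 0.44. On the carbon side of the chain the optimised structure has a C8-C1 bond order of 1.33 and a C1-C6 bond order of 1.43. Toward the nitrogen it has a C6-C2 bond order of 1.36 and a C2-N5 bond order of 1.48.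

What of the charges? The migrating atom has a charge of 0.16 e on H8 at the reactant end of the path and a charge of 0.22 e on H8 at the transition state. The carbon it leaves has a charge of -0.39 e on C8 at the reactant end of the path and a charge of -0.46 e on C8 at the transition state. The nitrogen it joins has a charge of -0.28 e on N5 at the reactant end of the path and a charge of -0.24 e on N5 at the transition state.

How far have the two bonds to the hydrogen come? H8-C8 has made 53% of its change in bond order, and H8-N5 has made 50% of its change in bond order. On average the two forming and breaking bonds stand at 51% of their change in bond order. At the transition state, H8-C8 and H8-N5 are about equally far along, with a synchronicity of 0.97 at the transition state. Along the path the bonds change in one stage.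

One question remains: where on the path does the saddle point stand? The blind forecast that the transition state would be central holds: the saddle point is central.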